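`CC(C)(C)[C@@H:5]1[C:1](C)=[CH:4][O:6]1>>CC(C)(C)/[CH:5]=[C:1](\C)[CH:4]=[O:6]`

`CC(=O)[C@@H:5]1[O:6][CH:4]=[C:1]1C>>CC(=O)/[CH:5]=[C:1](\C)[CH:4]=[O:6]`

Read from left to right, both reactions drawn here are of one class: each is a four-electron ring opening of a 2H-oxete.

Same in both the tert-butyl member and the acetyl member: a four-membered oxete ring holding one carbon-carbon double bond. Going round it: O6, C5, C1, C4, with the double bond between C1 and C4, a methyl group on C1 and a hydrogen on C4. The drawn change is shared too. O6-C5 breaks and the ring opens. O6-C4 rises to a double bond, C1-C5 rises to a double bond, and C4-C1 drops to a single bond. The one group that differs is the substituent on C5: tert-butyl in the tert-butyl member, acetyl in the acetyl member. It sits directly on a reacting atom, the one that loses its bond to O6 and keeps its hydrogen. Each product is an open chain with C4 as an aldehyde carbon: the tert-butyl member gives an enal ending in the tert-butyl group, the acetyl member an enal whose C5 carries a ketone carbonyl.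

The geometries come from the gas phase for both media; no lower barrier is named where the two lie within 1.0 kcal/mol; both members' barriers are counted from the reactant at its lowest located minimum; all barriers here are electronic energies from one level, B3LYP-D3(BJ)/def2-SVP. In the gas phase the calculation gives 25.6 kcal/mol for the tert-butyl member and 27.0 kcal/mol for the acetyl member; the gap is 1.4 kcal/mol, and the lower barrier is the tert-butyl member's. The tert-butyl member's barrier stands at 24.6 kcal/mol and the acetyl member's at 26.7 kcal/mol in a conductor-like polarizable continuum model of toluene: the two lie 2.1 kcal/mol apart, and the tert-butyl member has the lower barrier. Going from the gas phase to the conductor-like model of toluene, the barrier of the tert-butyl member moves by -1.0 kcal/mol, that of the acetyl member by -0.3 kcal/mol; the gap between the two, counted as the acetyl member's barrier less the tert-butyl member's, changes from +1.4 kcal/mol to +2.1 kcal/mol, by 0.7 kcal/mol. Across 368 counted pairs of 264 reactions in this class, the same change of medium moves a barrier by 1.0 kcal/mol in the median and a pair's gap by 0.2 kcal/mol, sizes without sign; eight of ten gaps move by 0.5 kcal/mol or less; 296 of the pairs have a gap that is called in the gas phase: in the conductor-like model of toluene the order is kept in 289 of these, turned round in none and too close to call in 7; the count holds this pair too. For a further pair of this class, the gap in the gas phase carries over to the conductor-like model of toluene as it is, within 0.5 kcal/mol in eight cases of ten; a barrier by itself moves by 1.0 kcal/mol in the median, at least twice as far as a gap (0.2 kcal/mol); the 0.5 kcal/mol comes from the spread of the gaps' moves and holds nothing of the error of the continuum model. Here the gap moves by 0.7 kcal/mol and so lies beyond the 0.5 kcal/mol that eight of ten keep; the pair's order holds: the tert-butyl member has the lower barrier in the gas phase and in the conductor-like model of toluene.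

How often such an estimate holds was counted on some computed cases of the class; for further cases it may hold less often.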